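I start with what is drawn. The dipole is `[O-:9][N+:1]#[C:3]Br`: bromine sits on C3, C3 is triply bonded to N1, and N1 carries the oxide O9. The partner is `O=C1[CH:4]=[CH:7]C(=O)C(Cl)=C1`, a six-membered ring with two carbonyl groups. C7 and C4 each bear one hydrogen, and each sits next to a carbonyl carbon. The chlorine stands on the other double bond of the ring. I write down the changes. C3-C7 forms. O9-C4 forms. C3-N1 drops to a double bond, and C7-C4 drops to a single bond. The product `O=C1C(Cl)=CC(=O)[C@@H]2ON=C(Br)[C@H]12` has a new ring fused to the old one.

What would one guess from this alone? The forecaster reasoned that a double bond flanked by two carbonyl groups should be an excellent partner for the dipole. It reasoned that the cost would lie in bending the linear dipole and pyramidalising the two carbons. For the reaction energy, the forecaster argued that the new sigma bonds should bring a large gain, and it thought that lost conjugation with the carbonyls would trim that gain.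

Now I need an energy, and a convention with it: the level is ωB97M-V/def2-TZVP//B3LYP-D3(BJ)/def2-SVP in the gas phase and the energies are given in electronic energy, unless something else is named; a barrier is counted from the separated molecules. For the saddle point the calculation finds a barrier of 7.2 kcal/mol in electronic energy above the separated molecules at ωB97M-V/def2-TZVP//B3LYP-D3(BJ)/def2-SVP in the gas phase. On the height of the climb, the blind forecast of 11.0 kcal/mol for the barrier in electronic energy above the separated molecules at ωB97M-V/def2-TZVP//B3LYP-D3(BJ)/def2-SVP in the gas phase was 3.8 kcal/mol too high. The product side comes out as a -47.0 kcal/mol reaction energy in electronic energy between the separate, relaxed molecules of the two sides at ωB97M-V/def2-TZVP//B3LYP-D3(BJ)/def2-SVP in the gas phase. The blind forecast of -33.0 kcal/mol for the reaction energy in electronic energy between the separate, relaxed molecules of the two sides at ωB97M-V/def2-TZVP//B3LYP-D3(BJ)/def2-SVP in the gas phase was 14.0 kcal/mol too high.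

That was one kind of energy. I go on to the others. With the vibrations in their ground state, going from electronic energy to electronic energy with zero-point energy at B3LYP-D3(BJ)/def2-SVP in the gas phase moves the barrier, counted from the separated molecules, by 0.5 kcal/mol, which counts as about the same. Next, going from electronic energy to enthalpy at B3LYP-D3(BJ)/def2-SVP in the gas phase moves the barrier, counted from the separated molecules, by 0.2 kcal/mol, which counts as about the same. The free energy of activation is the difference in free energy between the saddle point and the chosen starting point, thermal and entropic terms included. Here I get a barrier of 20.1 kcal/mol in free energy (harmonic, 1 atm) above the separated molecules at ωB97M-V/def2-TZVP//B3LYP-D3(BJ)/def2-SVP in the gas phase. Treating the low modes differently yields a barrier of 20.3 kcal/mol in free energy (low modes after Grimme, 1 atm) above the separated molecules at ωB97M-V/def2-TZVP//B3LYP-D3(BJ)/def2-SVP in the gas phase. Changing the standard state leaves a barrier of 18.2 kcal/mol in free energy (harmonic, 1 M) above the separated molecules at ωB97M-V/def2-TZVP//B3LYP-D3(BJ)/def2-SVP in the gas phase.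

Now the starting point. From where else can I count? The same saddle point also stands as a barrier of 13.6 kcal/mol in electronic energy above the complex of the two partners at ωB97M-V/def2-TZVP//B3LYP-D3(BJ)/def2-SVP in the gas phase. The free-energy figure from that zero is a barrier of 15.3 kcal/mol in free energy (harmonic, 1 atm) above the complex of the two partners at ωB97M-V/def2-TZVP//B3LYP-D3(BJ)/def2-SVP in the gas phase. How far apart do the two zeros lie on the geometry's own surface? There, counted from the complex of the two partners the barrier in electronic energy at B3LYP-D3(BJ)/def2-SVP in the gas phase is 8.8 kcal/mol higher than counted from the separated molecules. The depth of the complex is no sharp number here: in a double-zeta basis close partners borrow each other's basis functions, and that lowers both the complex and the transition state by a few kcal/mol against the separated molecules.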